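Study notes on one ring closure. The forecaster could see the structures, the bonds that change, the level and the medium; it could see no number of the calculation.

The step as drawn: `C[C:2](=[C:3](N)N)/[C:1](O)=[CH:8]\C>>C[C:2]1=[C:1](O)[CH:8](C)[C:3]1(N)N`.

The open chain runs C8, C1, C2, C3, with C1-C8 and C2-C3 drawn as double bonds. C8 carries a methyl group and a hydrogen, C1 a hydroxyl group, C2 a methyl group, and C3 two amino groups. C3-C8 forms, and the drawn ring holds the four carbons C1, C2, C3 and C8. C1-C8 drops to a single bond, C3-C2 drops to a single bond, and C1-C2 rises to a double bond. C3 and C8 each end up with four single bonds.

The forecaster pictured a thermal electrocyclic closure, with the two ends of the chain twisting the same way. It reasoned that the hydroxyl and amino groups would be conjugated through the open chain, and that this should stabilise the open form. It argued that closing the ring would destroy that conjugation and would add the cost of a four-membered ring. The forecaster thought the amino-bearing end should lower the barrier somewhat, but it judged the lost conjugation and the new ring to be the heavier costs. The forecaster concluded that the closure would be uphill and that the climb would reflect those costs. An uphill closure should shift the transition state toward the product side. The forecaster expected a forming C3-C8 bond that would still be long, and it concluded that the transition state would be central.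

Now to the calculation. What follows is electronic energy at ωB97M-V/def2-TZVP on geometries from B3LYP-D3(BJ)/def2-SVP in the gas phase wherever nothing else is named, with each barrier counted from the minimum at the reactant end of the path.

How high is the climb? The calculation arrives at a barrier of 42.5 kcal/mol in electronic energy above the minimum at the reactant end of the path at ωB97M-V/def2-TZVP//B3LYP-D3(BJ)/def2-SVP in the gas phase. The blind forecast of 37.0 kcal/mol for the barrier in electronic energy above the minimum at the reactant end of the path at ωB97M-V/def2-TZVP//B3LYP-D3(BJ)/def2-SVP in the gas phase was 5.5 kcal/mol too low. The ring-closed end of the path comes with a reaction energy of 10.3 kcal/mol in electronic energy between the minima at the two ends of the path at ωB97M-V/def2-TZVP//B3LYP-D3(BJ)/def2-SVP in the gas phase.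

What about the new bond itself? The optimised structure has a C3-C8 distance of 2.25 Å at the transition state, set against a C3-C8 distance of 1.60 Å at the product end of the path. The blind forecast of 2.12 Å for C3-C8 at the transition state was 0.13 Å too short, which counts as a hit.

Next, how far each bond has come. The charges are IAO charges and the bond orders are of Wiberg's kind, in the IAO basis, at B3LYP-D3(BJ)/def2-SVP. At C8 the calculation has C3-C8 with a bond order of 0.41 at the transition state and C1-C8 with a bond order of 1.23. Around C2 the computed values are C1-C2 with a bond order of 1.53 and C3-C2 with a bond order of 1.10. C3-C8 stands at 43% of its change in bond order. Along the path the bonds change in one stage. On the overall position along the path: the blind forecast that the transition state would be central holds: this is a central transition state.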